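Note to self, the step with its labels: `O=[C:6]=[CH:5]Cl.O=[C:8]=[CH:1]F>>O=[C:6]1[C@@H:5](Cl)[C:8](=O)[C@@H:1]1F`.

As drawn, from left to right, this step is a [2+2] cycloaddition of two ketenes to a cyclobutane-1,3-dione.

Bonds to make: C5-C8 and C6-C1. No bond breaks outright; C5-C6 drops to a single bond, and C1-C8 drops to a single bond. Chloroketene, `O=[C:6]=[CH:5]Cl`, supplies C6, the ketene carbon bonded to oxygen, and C5, the terminal carbon, which carries one chlorine and one hydrogen. Fluoroketene, `O=[C:8]=[CH:1]F`, supplies C8, its ketene carbon bonded to oxygen, and C1, which carries one fluorine and one hydrogen. Each new bond pairs the halogen-bearing carbon of one molecule with the ketene carbon of the other. The product, `O=[C:6]1[C@@H:5](Cl)[C:8](=O)[C@@H:1]1F`, has a four-membered ring in which carbonyl carbons alternate with halogen-bearing carbons: C6, C5, C8, C1. The drawing gives C5 and C1 as defined stereocentres.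

No structure was relaxed in a solvent model: each such model acts on the gas-phase geometries as they are; every barrier is taken from the separated molecules; one level serves throughout, B3LYP-D3(BJ)/def2-SVP, and the energies are electronic. For this step the calculation gives a barrier of 4.3 kcal/mol in the gas phase and of 2.2 kcal/mol in a conductor-like polarizable continuum model of toluene: the change of medium shifts the barrier by -2.1 kcal/mol. Across the 51 steps counted in this class, the median of the shifts is -2.5 kcal/mol, and -3.5 kcal/mol to -1.7 kcal/mol is the span of eight in ten; this step is not one of the counted; it lies within that span. If a further step of this class is in question, take 2.5 kcal/mol off its barrier in the gas phase to estimate the one in the conductor-like model of toluene; the margin that goes with the estimate is 1.0 kcal/mol, the farthest that the span runs from its median; the margin is as wide as the shift scatters in the class and says nothing of a model's accuracy. With this step's own numbers the rule reads 4.3 kcal/mol less 2.5 kcal/mol, or 1.8 kcal/mol; in the conductor-like model of toluene the calculation finds 2.2 kcal/mol, and that leaves 0.4 kcal/mol, inside the margin; had nothing been taken off, 2.1 kcal/mol would lie between the two.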